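`Cc1ccc([C:3]2=[CH:2][CH:9]=[CH:1][C@@:7]2(C)[CH:6]=O)cc1>>Cc1ccc([C@:3]2([CH:6]=O)[CH:2]=[CH:9][CH:1]=[C:7]2C)cc1`

`C[C@@:7]1([CH:6]=O)[CH:1]=[CH:9][CH:2]=[C:3]1C1CCCC1>>C[C:7]1=[CH:1][CH:9]=[CH:2][C@:3]1(C1CCCC1)[CH:6]=O`

Each of the two reactions drawn here, read from left to right, is a [1,5]-sigmatropic shift of an acyl group around a cyclopentadiene ring.

What stays the same in the 4-methylphenyl member and the cyclopentyl member is the reacting core. Each reactant is a cyclopentadiene, a five-membered carbon ring with two double bonds inside the ring. Its atoms run C7, C1, C9, C2, C3 and back to C7, and C1, C9 and C2 each carry one hydrogen. In both reactants C7 is the saturated ring atom: it bears a methyl group and a formyl group, whose carbon is C6. The double bonds are drawn at C3-C2 and C9-C1. At the formyl group, C6-C7 breaks and C6-C3 forms, so the formyl group passes from C7 to its ring neighbour C3. Within the ring, C3-C2 drops to a single bond, C9-C1 drops to a single bond, C7-C1 rises to a double bond, and C2-C9 rises to a double bond.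

The one group that is changed stands on C3: a 4-methylphenyl group in the 4-methylphenyl member, a cyclopentyl group in the cyclopentyl member. It sits directly on a reacting atom, the carbon at which C6-C3 forms. Each product is again a cyclopentadiene. In it C3 is the saturated ring atom, bearing the formyl group and the varied group, while C7 is a doubly bonded ring carbon that keeps its methyl group.

The barriers are given in electronic energy, all of them at B3LYP-D3(BJ)/def2-SVP; the zero of both barriers is the reactant at its lowest located minimum; at 1.0 kcal/mol or less a gap counts as too close to call; both media use one set of geometries, optimised in the gas phase.

In the gas phase the barrier is 17.3 kcal/mol for the 4-methylphenyl member and 13.8 kcal/mol for the cyclopentyl member: the two lie 3.5 kcal/mol apart, and the cyclopentyl member has the lower barrier.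

The barriers in a conductor-like polarizable continuum model of acetonitrile are 17.3 kcal/mol for the 4-methylphenyl member and 14.4 kcal/mol for the cyclopentyl member; the cyclopentyl member's is the lower by 2.9 kcal/mol.

From the gas phase to the conductor-like model of acetonitrile the 4-methylphenyl member's barrier moves by 0.0 kcal/mol and the cyclopentyl member's by +0.6 kcal/mol; the cyclopentyl member's barrier less the 4-methylphenyl member's makes a gap of -3.5 kcal/mol before the change and of -2.9 kcal/mol after, a move of 0.6 kcal/mol.

With 119 pairs of 98 reactions of this class counted, a gap moves by 0.3 kcal/mol in the median where a barrier moves by 0.4 kcal/mol (sizes alone), and by 0.7 kcal/mol or less in eight pairs of ten; taken over the 33 pairs whose gap is called in the gas phase: the same order in the conductor-like model of acetonitrile in 28, the other order in none, too close to call in 5; this pair is one of those counted.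

With a further pair of the class in view, the gap in the gas phase carries over to the conductor-like model of acetonitrile as it is, within 0.7 kcal/mol in eight cases of ten; a single barrier moves further, though by less than twice as much: 0.4 kcal/mol in the median against 0.3 kcal/mol; what is counted is what the change of medium does to a pair's gap, not the error of the continuum model.

The gap of this pair moves by 0.6 kcal/mol, which lies within the 0.7 kcal/mol that covers eight cases of ten; the order of the two holds, with the cyclopentyl member the lower in the gas phase as in the conductor-like model of acetonitrile.

How often such an estimate holds was counted on some computed cases of the class; for further cases it may hold less often.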